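`C[C@@H:8]1[O:3][C:5](=O)[CH2:6][CH:2]=[C:7]1c1cccc(C(F)(F)F)c1`

Two ring bonds have to be broken: C6-C5 breaks and C8-O3 breaks. No new bond joins atoms that were apart, and the remaining changes are changes of order between neighbours. C6-C2 rises to a double bond, C7-C8 rises to a double bond, and C2-C7, the double bond of the ring, drops to a single bond. O3-C5 rises to a double bond. The whole change, with its labelled atoms, is `C[C@@H:8]1[O:3][C:5](=O)[CH2:6][CH:2]=[C:7]1c1cccc(C(F)(F)F)c1>>C/[CH:8]=[C:7](\c1cccc(C(F)(F)F)c1)[CH:2]=[CH2:6].O=[C:5]=[O:3]`.

The reactant, `C[C@@H:8]1[O:3][C:5](=O)[CH2:6][CH:2]=[C:7]1c1cccc(C(F)(F)F)c1`, is a cyclic ester whose six-membered ring holds one oxygen atom, five carbon atoms and one carbon-carbon double bond. Going round the ring from the ring oxygen O3, the next atom is the carbonyl carbon C5, which also carries the exocyclic oxygen. C5 is bound to the methylene carbon C6, and C6 to C2, which bears one hydrogen. C2 is doubly bound to C7, and C7 carries the aryl group, a phenyl ring with a trifluoromethyl group in the meta position. C7 is bound to C8, the stereogenic centre of the ring, which bears a methyl group and one hydrogen and is bound to O3.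

Two molecules come out of the one ring. Carbon dioxide, `O=[C:5]=[O:3]`, contains C5, O3 and the former carbonyl oxygen. The diene `[CH2:6]=[CH:2]/[C:7](=[CH:8]/C)c1cccc(C(F)(F)F)c1` contains the four-carbon chain C6, C2, C7, C8. C6 is its unsubstituted methylene end, and C2 keeps its one hydrogen. C7 keeps the aryl group with its trifluoromethyl group, and C8 keeps the methyl group and its hydrogen. C8 is no longer a stereogenic centre. The double bond between C7 and C8 is stereogenic instead, with the methyl group and the aryl group on the same side.

A card of this reaction's class is counted over 55 reactions that we have computed ourselves, each with a path that joins its two ends; each is, as drawn, a retro-hetero-Diels-Alder loss of carbon dioxide from a 3,6-dihydro-2-pyranone to a diene; all of them are computed here along the path that forms the new stereogenic double bond in the (Z) form, and start from a 3,6-dihydro-2-pyranone with groups at position 6 and on the double bond; this reaction, of which the same holds, is not among them. Energies are electronic energies at ωB97M-V/def2-TZVP//B3LYP-D3(BJ)/def2-SVP in the gas phase; a barrier counts from the minimum at the reactant end of the path. The card's median barrier, 46.4 kcal/mol, serves as the estimate for this reaction; eight of ten of the card's barriers lie between 42.1 kcal/mol and 50.2 kcal/mol. As an estimate for a member left out, the median of the others has a mean absolute error of 2.9 kcal/mol; for 31% of the members it lies within two kcal/mol. For this reaction the calculation gives a barrier of 42.3 kcal/mol. Against the card's middle eight tenths this barrier lies inside the span. The estimate came out 4.1 kcal/mol too high, a miss larger than the card's mean error of 2.9 kcal/mol. At the saddle point, C6-C5 measures 1.72 Å to 1.79 Å in eight of ten of the card's reactions; the estimate, their median, is 1.76 Å, the calculated length 1.77 Å, 0.01 Å apart; C8-O3 measures 2.19 Å to 2.29 Å in eight of ten of the card's reactions; the estimate, their median, is 2.25 Å, the calculated length 2.20 Å, 0.05 Å apart. As judged by how far its bonds have changed, the saddle point is central.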